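The forecaster could see the structures and the bonds that change, and it could see no number of the calculation. The step as drawn is `C/[N+:5]([CH2-:1])=[CH:3]\C.CCOC(=O)C[C:7]#[CH:9]>>CCOC(=O)C[C:7]1=[CH:9][CH2:1][N:5](C)[C@@H:3]1C`.

As drawn, from left to right, this step is a 1,3-dipolar cycloaddition of an azomethine ylide to an alkyne.

Partner A is `[CH2-:1]/[N+:5](C)=[CH:3]/C`, which bears C1, C3 and N5, and partner B is `[CH:9]#[C:7]CC(=O)OCC`, which bears C7 and C9. C1 is the methylene end of the ylide, C3 carries a methyl group, and N5 between them carries another. C7 and C9 are the two carbons of the triple bond. C9 is the terminal carbon, and C7 carries the methylene that leads to the ester group. The new bonds are C1-C9 and C3-C7. The product is a five-membered ring that holds N5, with a double bond left between C7 and C9, while the C3-N5 double bond drops to a single bond.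

How high should the barrier be? The forecaster reasoned that a ylide bearing only methyl groups would sit high in energy and be very reactive. It reasoned that the methylene beside C7 would keep the ester group out of conjugation with the triple bond. It expected a mild inductive pull at most from that group. It thought that the filled orbital of the ylide and the empty orbital of the alkyne would drive the step. The forecaster concluded that the barrier should be moderate, since the alkyne would not be electron-poor.

Where on the path should the saddle point lie? The forecaster reasoned that trading one pi bond and the delocalization of the ylide for two sigma bonds would release a great deal of energy. That should place the transition state early, with both forming bonds still long.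

Which forming bond should be the shorter there? The forecaster reasoned that C1 as the unsubstituted ylide end and C9 as the open terminal carbon would make a favoured pair. It expected C1-C9 to be the shorter bond for that reason. It reasoned that C3 with its methyl group would have the harder approach to the substituted carbon C7. C3-C7 should therefore stay the longer of the two.

Now the height of the climb. Here the level is ωB97M-V/def2-TZVP//B3LYP-D3(BJ)/def2-SVP in the gas phase, energies are told in electronic energy and a barrier is measured from the complex of the two partners, save where something else is named. The calculation gives a barrier that comes to 3.0 kcal/mol above the complex of the two partners, in electronic energy at ωB97M-V/def2-TZVP//B3LYP-D3(BJ)/def2-SVP in the gas phase. The blind forecast of 13.0 kcal/mol for the barrier in electronic energy above the complex of the two partners at ωB97M-V/def2-TZVP//B3LYP-D3(BJ)/def2-SVP in the gas phase turned out 10.0 kcal/mol too high.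

What does the step as a whole release? It carries a reaction energy of -83.5 kcal/mol between the minima at the two ends of the path, in electronic energy at ωB97M-V/def2-TZVP//B3LYP-D3(BJ)/def2-SVP in the gas phase.

Then the frontier orbitals of the two molecules. Partner A brings the HOMO of partner A at -3.9 eV at B3LYP-D3(BJ)/def2-SVP and the LUMO of partner A at 0.1 eV at B3LYP-D3(BJ)/def2-SVP. Partner B brings the HOMO of partner B at -7.3 eV at B3LYP-D3(BJ)/def2-SVP and the LUMO of partner B at 0.0 eV at B3LYP-D3(BJ)/def2-SVP. The gap from the HOMO of partner B to the LUMO of partner A at B3LYP-D3(BJ)/def2-SVP, 7.4 eV, is larger than the gap from the HOMO of partner A to the LUMO of partner B at B3LYP-D3(BJ)/def2-SVP, 3.9 eV.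

Next comes the look of the saddle point. By bond order is meant the Wiberg bond order in the IAO basis, by charge the IAO charge, at B3LYP-D3(BJ)/def2-SVP. How far have the forming bonds come there? The optimised structure has a bond order of 0.16 for C3-C7 at the transition state and a bond order of 0.19 for C1-C9. On average the two forming bonds stand at 15% of their change in bond order. The blind forecast that the transition state would be early holds: the transition state is early.

What of the bonds inside the partners at that point? The same structure holds a bond order of 1.35 for C3-N5 at the transition state, a bond order of 1.33 for C1-N5 and a bond order of 2.68 for C7-C9. On the flow of charge, partner A has given up 0.12 e of charge at the transition state, and partner B has taken up 0.12 e of charge at the transition state.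

Do the two forming bonds keep pace with one another? C1-C9 and C3-C7 are about equally far along at the transition state, with a synchronicity of 0.92 at the transition state. Taken from end to end, the path runs in one stage.

That leaves the distances. In the finished ring the calculation has a C3-C7 distance of 1.53 Å at the product end of the path and a C1-C9 distance of 1.51 Å. The saddle point has a C3-C7 distance of 2.63 Å at the transition state. The forecast of 2.45 Å for C3-C7 turned out 0.18 Å too short. Its partner in the ring closure stands at a C1-C9 distance of 2.52 Å. The forecast of 2.22 Å for C1-C9 turned out 0.30 Å too short.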